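`C/[C-:8]=C(\N)[N+:6](C)(C)[CH2:2]C`

The bonds at stake are C2-C8 and C2-N6, and you can read both off the reaction as drawn: `C/[C-:8]=C(\N)[N+:6](C)(C)[CH2:2]C>>C/[C:8](=C(\N)[N:6](C)C)[CH2:2]C`. What changes in this step is this: a carbon-carbon bond forms and a carbon-nitrogen bond breaks; the class of this step holds steps that start from one molecule, taken from a public data set and computed anew, that share one pattern of such changes with it. For the class it counts which bonds change and which of them share an atom, nothing else in the molecule; no member has more than 10 non-hydrogen atoms. What do you have on the left? You have one molecule carrying two formal charges. N6 is an ammonium nitrogen with the positive charge, and it bears two methyl groups, an ethyl group attached through its methylene carbon C2, and an alkene carbon. That alkene carbon also bears an amino group, and its double bond runs to C8. And C8? It carries the negative formal charge and one methyl group. How are the two reacting carbons related? C2 and C8 stand three bonds apart in the reactant, with N6 and the alkene carbon between them. Which bond is lost? C2-N6 breaks. Which bond is new? C2-C8 forms, between the methylene carbon and the negatively charged carbon. The product is a neutral alkene with four substituents: C8 now bears the ethyl group beside its methyl group, and N6 is a neutral dimethylamino nitrogen. Measured from the minimum at the reactant end of the path, the two barriers share one level, B3LYP-D3(BJ)/def2-SVP in the gas phase, which also gave geometries and harmonic frequencies; in this class one molecule passes through the saddle point. Zero-point energy is what a molecule's vibrations keep at absolute zero; a barrier takes in its change from starting point to saddle point. With zero-point energy the barrier of this step reads 29.5 kcal/mol, in electronic energy 32.1 kcal/mol: they differ by the correction, -2.6 kcal/mol. -1.7 kcal/mol is the median correction over 135 of the class's steps, and -2.8 kcal/mol to -1.0 kcal/mol holds four in five of them; the step told here lies inside that range. With 1.7 kcal/mol taken off, the electronic barrier met the barrier with zero-point energy within 1.1 kcal/mol in at least four of five counted steps; the same serves for a further step of the class. Applied here the rule yields 30.4 kcal/mol, the calculation 29.5 kcal/mol; that leaves 0.9 kcal/mol, which is inside the margin.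

How often such an estimate holds was counted on some computed cases of the class; for further cases it may hold less often.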